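Groups at the reacting atoms, read off `C[Si](C)(C)[C:2]1=[C:4](Cl)[CH2:7][O:6][C:1](=O)[CH2:8]1>>C[Si](C)(C)[C:2]([C:4](Cl)=[CH2:7])=[CH2:8].O=[C:1]=[O:6]`: a trimethylsilyl group sits on C2, a chlorine on C4 and a carbonyl oxygen on C1, while C7 and C8 are methylene carbons with two hydrogens each. The step drawn here, read from left to right, is a retro-hetero-Diels-Alder loss of carbon dioxide from a 3,6-dihydro-2-pyranone to a diene. The reactant is a six-membered ring with one ring oxygen, O6, and one carbon-carbon double bond, C2-C4. C8 links the carbonyl carbon C1 to the silyl-bearing C2, and C7 links O6 to the chlorine-bearing C4. Two bonds break: C8-C1 and C7-O6. No pair of atoms ends up newly joined. C1 keeps O6 and its carbonyl oxygen, and O6-C1 rises to a double bond, which gives `O=C=O`. In the four-carbon fragment, C8-C2 rises to a double bond, C4-C7 rises to a double bond, and C2-C4 drops to a single bond. The product diene `[CH2:7]=[C:4](Cl)[C:2](=[CH2:8])[Si](C)(C)C` has C8 and C7 as its methylene ends and C2 and C4 as its inner carbons. Each barrier stands above the reactant at its lowest located minimum; every structure stays as optimised in the gas phase; a solvent model changes the energy alone; the level is B3LYP-D3(BJ)/def2-SVP throughout, and the kind of energy is electronic. The barrier of this step is 41.3 kcal/mol in the gas phase, 39.6 kcal/mol in a conductor-like polarizable continuum model of acetonitrile: the change of medium shifts the barrier by -1.7 kcal/mol. Looking at all 493 counted steps of this class, the shifts centre on a median of -2.4 kcal/mol, with eight of ten inside -4.2 kcal/mol to -0.8 kcal/mol; this step, itself counted, lies within that span. When a further step of the class is taken up, the barrier in the gas phase less 2.4 kcal/mol serves as the estimate of the one in the conductor-like model of acetonitrile, in most cases within 1.8 kcal/mol, the farthest that the span runs from its median; such a margin leaves the continuum model's own error aside; at 1.8 kcal/mol the margin is over half of the median's 2.4 kcal/mol: the rule says which way the barrier shifts rather than how far. With this step's own numbers the rule reads 41.3 kcal/mol less 2.4 kcal/mol, or 38.9 kcal/mol; the barrier computed in the conductor-like model of acetonitrile is 39.6 kcal/mol, so that 0.7 kcal/mol lies between the two, inside the margin; with nothing taken off the gap would be 1.7 kcal/mol.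

How often such an estimate holds was counted on some computed cases of the class; for further cases it may hold less often.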